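Which groups sit on or next to the reacting atoms in `C[Si](C)(C)O[C:4]1=[CH:7][C@H:5](C)[O:6]1>>C[Si](C)(C)O[C:4](/[CH:7]=[CH:5]/C)=[O:6]`? As drawn, from left to right, this step is a four-electron ring opening of a 2H-oxete.

On the left, C4 carries a trimethylsilyloxy group, and C5 carries a methyl group and a hydrogen. C7 is bonded to both of these carbons and carries one hydrogen. O6 carries no group at all: both of its bonds lie in the ring.

How are these atoms linked? The reactant holds a ring of four atoms, running from C4 to C7, on to C5, on to O6 and back to C4. The drawn double bond lies in this ring, between C4 and C7, so C4 bears two oxygens as well as its double bond to carbon. C5 is the stereocentre of the molecule.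

Which bonds change? O6-C5 breaks, and this opens the ring. C4-C7 drops to a single bond. C7-C5 rises to a double bond. O6-C4 rises to a double bond.

What stays out of these changes? The silicon with its three methyl groups, the oxygen that links it to C4, and the methyl group on C5 are drawn alike on both sides.

What is new on the right? The product is an open chain, `C/[CH:5]=[CH:7]/[C:4](=[O:6])O[Si](C)(C)C`. C4 is now the carbonyl carbon of a trimethylsilyl ester, with O6 as its carbonyl oxygen. C7 and C5 each bear one hydrogen, and their double bond is drawn trans, with C4 and the methyl group on opposite sides. The stereocentre at C5 is gone.

Barriers from the reactant at its lowest located minimum, in electronic energy, in the gas phase, on geometries optimised at B3LYP-D3(BJ)/def2-SVP.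

-0.2 kcal/mol: by so much this step's barrier moves from B3LYP/def2-SVP, 18.6 kcal/mol, to B3LYP-D3(BJ)/def2-SVP, 18.4 kcal/mol. In its class, 206 steps computed alike, the same change comes to -0.5 kcal/mol in the median and to between -0.9 kcal/mol and 0.0 kcal/mol in eight of ten: this step lies inside that span. The class's median move, -0.5 kcal/mol, is small: what counts on a next step of this class computed alike is the allowance: the barrier at B3LYP/def2-SVP with the median added came within 0.5 kcal/mol of the barrier at B3LYP-D3(BJ)/def2-SVP in eight of ten or more of these steps. Tried on this step: 18.1 kcal/mol expected, 18.4 kcal/mol found at B3LYP-D3(BJ)/def2-SVP: off by 0.3 kcal/mol, inside the allowance.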